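Two reactions are on the board today, `C[c:13]1[n:7][o:6][c:8](=O)[nH:1]1>>C[C-:13]=[N+:7]=[O:6].O=[C:8]=[NH:1]` and `C[NH:5]C[C:11](N)(N)[CH3:2]>>C[N:5]1C[C:11]1(N)N.[CH4:2]`, and we call them the first reaction and the second reaction, in that order.

Begin with the named atoms of the first reaction, and walk round its ring with me. C13 is a ring carbon, and it carries the methyl group of the molecule. N7 is the ring nitrogen next to it, and it bears no hydrogen. O6 is the ring oxygen, bonded to N7 on one side and to C8 on the other. C8 is the ring carbon that bears the carbonyl oxygen outside the ring; that oxygen has no label, and you will see it sitting on C8 at both ends of the arrow. N1 is the ring nitrogen that carries a hydrogen, and it stands between C8 and C13. So you are looking at a five-membered ring of two carbons, two nitrogens and one oxygen, with a methyl group on one carbon and a carbonyl group on the other. Add the outer oxygen and the methyl carbon and the whole molecule holds three carbons, two nitrogens and two oxygens.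

Now the named atoms of the second reaction. N5 is an amine nitrogen with three partners: a methyl group, a methylene group and H5. H5 is the hydrogen on that nitrogen, the one hydrogen in the molecule that we refer to by name. C11 is the carbon next to the methylene group, and it bears two amino groups, the methylene group and a methyl group. C2 is the carbon of that methyl group. Keep the two methyl groups apart in your mind: the one on N5 has no label, the one on C11 is C2. This molecule is an open chain with no ring anywhere, and it holds four carbons, three nitrogens and no oxygen.

What happens to the ring in the first reaction? It comes apart into two fragments. N1-C13 breaks, and C8-O6 breaks. Cut those two ring bonds on the drawing and you keep a fragment with N1 and C8 and a fragment with C13, N7 and O6. No bond forms between atoms that were apart at the start. On the fragment with the carbonyl oxygen, N1-C8 rises to a double bond, and C8 ends with a double bond on each side. N1 keeps its hydrogen. On the other fragment O6-N7 rises to a double bond, and O6 now stands at the end of a chain that runs through N7 and C13 to the methyl group. As drawn, that chain carries a formal negative charge on C13 and a formal positive charge on N7. The reactant as drawn carries no formal charge, so these two charges are new. No hydrogen moves anywhere: three stay on the methyl group and one stays on N1.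

In the second reaction bonds both break and form. N5-H5 breaks and C11-C2 breaks. C2-H5 forms, so the hydrogen that sat on the nitrogen ends up on the methyl carbon, and that carbon leaves as methane. C11-N5 forms, and a three-membered ring closes, made of N5, the methylene carbon and C11. The two amino groups stay on C11, and the unlabelled methyl group stays on N5. What you have at the end that was absent at the start is a ring and a molecule of methane; neither side carries a formal charge.

Now hold the two side by side. The first reaction opens a ring and the second closes one. In the transition state of the first reaction the reacting atoms form a ring of five atoms. In the transition state of the second reaction they form a ring of four atoms, N5, H5, C2 and C11. Count the bonds to hydrogen off the drawings. The ring molecule has four: three on the methyl group and one on N1. The chain has thirteen: three on the unlabelled methyl group, H5 on N5, two on the methylene group, three on C2 and four on the amino groups. The right-hand sides hold the same counts, four and thirteen. Read across the two drawings and you find that one or more of the bonds that form or break in the second reaction end at a hydrogen atom, in the first reaction none does; both start from one molecule and end as more than one.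

The level is ωB97M-V/def2-TZVP on geometries from B3LYP-D3(BJ)/def2-SVP in the gas phase throughout; each barrier is counted from the minimum at the reactant end of the path. A frequency calculation at B3LYP-D3(BJ)/def2-SVP gives the zero-point and thermal terms; the temperature is 298.15 K.

The barrier of the first reaction, kind by kind, in kcal/mol: 76.1 (electronic energy), 71.8 (with zero-point energy), 73.0 (enthalpy), 70.1 (free energy, harmonic, 1 atm), 70.4 (free energy, low modes after Grimme, 1 M).

The second reaction's barrier in kcal/mol: electronic energy 77.6; with zero-point energy 70.1; enthalpy 70.8; free energy (harmonic, 1 atm) 69.2; free energy (low modes after Grimme, 1 M) 69.3.

Look again at the left of each arrow: the ring in the first reaction, the open chain in the second. A move of the standard state from 1 atm to 1 M changes neither free-energy barrier: one species goes in and one saddle point comes out in each reaction. What is left of the last step once the standard state is set aside, +0.3 in the first reaction and +0.1 kcal/mol in the second, is the low modes' treatment after Grimme.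

In electronic energy the second reaction's barrier is the higher by 1.5 kcal/mol; in free energy (low modes after Grimme, 1 M) the first reaction's is, by 1.1 kcal/mol: the order has turned round. Zero-point energy changes the first reaction's barrier less the second's by +3.2, the step to enthalpy by +0.5, the step to free energy by -1.3 and the last step by +0.2 kcal/mol: +2.6 kcal/mol in all, from -1.5 kcal/mol in electronic energy to +1.1 kcal/mol in free energy (low modes after Grimme, 1 M); a plus raises the first reaction's barrier against the second's. No other step moves the gap as far as zero-point energy does; among pairs of this kind computed alike in which one step leads at all, it is that step in 81 of every 100; the parts of zero-point energy and of the step to free energy have opposite signs. Adding zero-point energy moves the second reaction's barrier by -7.5 and the first reaction's by -4.3 kcal/mol: the second reaction's step is the lower by 3.2 kcal/mol.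

N5-H5 joins the amine nitrogen to its hydrogen, at the end of the chain that carries the unlabelled methyl group. The first reaction has four modes above 2,500 cm-1 in the reactant and four at the saddle point; the second has thirteen and twelve; in both the first count equals the number of bonds to hydrogen atoms; in the second reaction one bond to hydrogen breaks, N5-H5, and one such mode is missing at the saddle point; in the first reaction none breaks and none is missing.

Now divide each molecule's motions into the stretches of its bonds to hydrogen and everything else: the modes above 2,500 cm-1 move the first reaction's barrier by -0.1 and the second's by -5.6 kcal/mol: the second reaction's part is the lower by 5.5 kcal/mol; all other modes together move the first's by -4.2 and the second's by -1.9 kcal/mol.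

For the ring and the chain on the board, as in 82 of 100 pairs of this kind, the reaction with a hydrogen among the atoms whose bonds form or break has the lower zero-point step. The modes above 2,500 cm-1 are the stretches of the bonds to hydrogen; in the second reaction the hydrogen whose bond breaks has no such stretch at the saddle point, and that stretch's zero-point energy comes off the barrier; all other modes together take back 2.3 kcal/mol of the 5.5 kcal/mol that the modes above 2,500 cm-1 put between the two barriers.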